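The bonds to be made are fixed by the drawing, `C[C:3](=[CH2:9])[C:8](F)=[CH2:7].c1coc(C[CH:5]=[O:6])c1>>C[C:3]1=[C:8](F)[CH2:7][O:6][C@@H:5](Cc2ccco2)[CH2:9]1`: C9-C5 forms and C7-O6 forms. Around them, C9-C3, C8-C7 and C5-O6 each drop to a single bond, while C3-C8 rises to a double bond. As drawn, from left to right, this step is a hetero-Diels-Alder reaction of a diene with a heterodienophile. The methylene ends of the diene, C9 and C7, take up the aldehyde carbon C5 and the aldehyde oxygen O6; the methyl group stands on C3, the fluorine on C8, and the furan ring hangs from C5 through a methylene group. The transition state is endo, and its reacting atoms form a ring of six atoms.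

How high is that saddle point? In which kind of energy, and counted from where? The setting, unless another is named: electronic energy, ωB97M-V/def2-TZVP//B3LYP-D3(BJ)/def2-SVP, the gas phase, with a barrier measured from the separated molecules. The saddle point carries a 25.2 kcal/mol barrier above the separated molecules, in electronic energy at ωB97M-V/def2-TZVP//B3LYP-D3(BJ)/def2-SVP in the gas phase.

The kinds of energy can now be taken in turn. Zero-point energy is the vibrational energy that a molecule retains even in its lowest vibrational state. With that term, the calculation arrives at a 27.0 kcal/mol barrier above the separated molecules, in electronic energy with zero-point energy at ωB97M-V/def2-TZVP//B3LYP-D3(BJ)/def2-SVP in the gas phase. Enthalpy is the next kind, with a 26.2 kcal/mol barrier above the separated molecules, in enthalpy at ωB97M-V/def2-TZVP//B3LYP-D3(BJ)/def2-SVP in the gas phase. Free energy brings a 40.5 kcal/mol barrier above the separated molecules, in free energy (harmonic, 1 atm) at ωB97M-V/def2-TZVP//B3LYP-D3(BJ)/def2-SVP in the gas phase. The treatment of the low modes is a further choice, and it yields a 41.1 kcal/mol barrier above the separated molecules, in free energy (low modes after Grimme, 1 atm) at ωB97M-V/def2-TZVP//B3LYP-D3(BJ)/def2-SVP in the gas phase. The standard state is another choice, which gives a 38.6 kcal/mol barrier above the separated molecules, in free energy (harmonic, 1 M) at ωB97M-V/def2-TZVP//B3LYP-D3(BJ)/def2-SVP in the gas phase. With both choices made, the saddle point stands at a 39.2 kcal/mol barrier above the separated molecules, in free energy (low modes after Grimme, 1 M) at ωB97M-V/def2-TZVP//B3LYP-D3(BJ)/def2-SVP in the gas phase.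

Up to here, every count has begun at the separated molecules. The two partners also form a complex, and the count can begin there instead. From that complex, the saddle point shows a 29.2 kcal/mol barrier above the complex of the two partners, in electronic energy at ωB97M-V/def2-TZVP//B3LYP-D3(BJ)/def2-SVP in the gas phase. The same zero, taken for free energy, gives a 33.4 kcal/mol barrier above the complex of the two partners, in free energy (harmonic, 1 atm) at ωB97M-V/def2-TZVP//B3LYP-D3(BJ)/def2-SVP in the gas phase. With the low modes treated after Grimme, the figure is a 32.2 kcal/mol barrier above the complex of the two partners, in free energy (low modes after Grimme, 1 atm) at ωB97M-V/def2-TZVP//B3LYP-D3(BJ)/def2-SVP in the gas phase. How far apart do the two zeros lie? In the calculation, counted from the complex of the two partners the barrier in electronic energy at B3LYP-D3(BJ)/def2-SVP in the gas phase is 5.2 kcal/mol higher than counted from the separated molecules. One caution: in a basis of this size each partner borrows the other's basis functions once the two are close, which lowers the complex and the transition state by a few kcal/mol against the separated molecules (basis-set superposition).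

Where does the step lead? The path ends at `C[C:3]1=[C:8](F)[CH2:7][O:6][C@@H:5](Cc2ccco2)[CH2:9]1`, whose ring holds six atoms, O6 among them. The step has a reaction energy that comes to -21.8 kcal/mol between the minima at the two ends of the path, in electronic energy at B3LYP-D3(BJ)/def2-SVP in the gas phase. The step shows a reaction energy that comes to -23.5 kcal/mol between the minima at the two ends of the path, in electronic energy at ωB97M-V/def2-TZVP//B3LYP-D3(BJ)/def2-SVP in the gas phase.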